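`C[CH:7]=[N+:9]=[N-:4].CC(C)[C:3]1=[CH:1]CCC1`

Two bonds have to be made, C7-C1 and N4-C3, and I write the step down at once: `C[CH:7]=[N+:9]=[N-:4].CC(C)[C:3]1=[CH:1]CCC1>>CC(C)[C@:3]12CCC[C@H:1]1[C@@H:7](C)[N:9]=[N:4]2`. Nothing drawn has to break outright. I take that as settled and read the left side.

One partner is `C[CH:7]=[N+:9]=[N-:4]`, with a chain of three atoms: C7, then N9, then N4. C7 carries a methyl group and one hydrogen. N9 has the formal plus charge and N4 has the formal minus charge. The other partner is `CC(C)[C:3]1=[CH:1]CCC1`. Its ring has five carbons. C3 carries an isopropyl group, C1 carries one hydrogen, and a double bond joins the two. The three methylene groups of that ring take no part in the changes as drawn.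

Now the right side, `CC(C)[C@:3]12CCC[C@H:1]1[C@@H:7](C)[N:9]=[N:4]2`. C7 is joined to C1 and N4 is joined to C3, so a new ring closes through C1, C3, N4, N9 and C7. C1 and C3 belong to both rings. C7-N9 drops to a single bond. C1-C3 drops to a single bond. N9 and N4 have lost their formal charges in the drawing. The methyl group on C7 and the isopropyl group on C3 stay as substituents. Every atom on the left stands on the right, and every hydrogen stays where it was. The drawing is clear to me now.

The step drawn here, read from left to right, is a 1,3-dipolar cycloaddition of a diazo compound to an alkene.

I fix my terms now. Here the level is B3LYP-D3(BJ)/def2-SVP in the gas phase, energies are told in electronic energy and a barrier is measured from the complex of the two partners, save where something else is named. The bond orders are of Wiberg's kind, in the IAO basis.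

Where does the transition state lie? The transition state lies at 35% of the stretch of the path in which the bonds change. I look at C7-C1 and N4-C3 at that point: 35% into the stretch of the path in which the bonds change, the electronic energy at B3LYP-D3(BJ)/def2-SVP in the gas phase stands at 17.5 kcal/mol above the complex of the two partners; C7-C1 is 2.29 Å long (bond order 0.32), N4-C3 is 2.33 Å long (0.26).

How high is the climb? The calculation gives a barrier of 17.5 kcal/mol above the complex of the two partners, in electronic energy at B3LYP-D3(BJ)/def2-SVP in the gas phase. Beside it stands a barrier of 19.8 kcal/mol above the complex of the two partners, in electronic energy at ωB97M-V/def2-TZVP//B3LYP-D3(BJ)/def2-SVP in the gas phase.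

How far have the two forming bonds come at the transition state? At the transition state the two forming bonds stand, on average, at 30% of their change in bond order; under 40% counts as early and over 60% as late, so it is early; the per cent of the stretch measures something else, the place on the way. Along the path the bonds change in one stage.

I go on along the path and check C7-C1 and N4-C3 again: 97% into the stretch of the path in which the bonds change, the electronic energy at B3LYP-D3(BJ)/def2-SVP in the gas phase stands at 23.4 kcal/mol below the complex of the two partners; C7-C1 is 1.59 Å long (bond order 0.95), N4-C3 is 1.68 Å long (0.85). At 97% of that stretch the path is not yet at its end: the energy there lies 7.5 kcal/mol above the minimum at the product end of the path. In the calculation, the step has a -30.9 kcal/mol reaction energy between the minima at the two ends of the path, in electronic energy at B3LYP-D3(BJ)/def2-SVP in the gas phase. This step's reaction energy is better taken from ωB97M-V/def2-TZVP, which on the same geometries gives -38.6 kcal/mol.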